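The trifluoromethyl member: `C=C[C:6]#[N+:3][O-:2].O=C/[CH:7]=[CH:5]/C(F)(F)F>>C=C[C:6]1=[N:3][O:2][C@H:5](C(F)(F)F)[C@H:7]1C=O`. The chloro member: `C=C[C:6]#[N+:3][O-:2].O=C/[CH:7]=[CH:5]/Cl>>C=C[C:6]1=[N:3][O:2][C@H:5](Cl)[C@H:7]1C=O`.

Each of the two reactions drawn here, read from left to right, is a 1,3-dipolar cycloaddition of a nitrile oxide to an alkene.

Only one thing separates the two: the group on C5, a trifluoromethyl group in the trifluoromethyl member and a chlorine atom in the chloro member. Everything else is shared. The nitrile oxide is the same molecule in both, with a vinyl group on C6, then the C6-N3 triple bond, and O2 on N3; the drawing puts a formal positive charge on N3 and a formal negative charge on O2. The alkene partner is an aldehyde: C7 carries the formyl group and is double-bonded to C5. Two bonds form, C6-C7 and O2-C5. Neither member has a bond drawn as breaking outright; C7-C5 drops to a single bond, and the bond between C6 and N3 is drawn double in the product. The changed group sits directly on a reacting atom: C5 is the alkene carbon that takes up O2, and the formyl group is on the neighbouring reacting carbon, C7. Each product is a neutral five-membered ring, an isoxazoline, running C6, N3, O2, C5, C7. The vinyl group stays on C6, the formyl group on C7, and the trifluoromethyl or chloro group on C5, with C5 and C7 both drawn as stereocentres.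

No lower barrier is named where the two lie within 1.0 kcal/mol; each structure is the one optimised in the gas phase, with the solvent model added by a single-point calculation; either member's barrier starts from the separated molecules; electronic energy and the level B3LYP-D3(BJ)/def2-SVP apply to every barrier here.

In the gas phase the calculation gives 4.8 kcal/mol for the trifluoromethyl member and 8.0 kcal/mol for the chloro member: the trifluoromethyl member has the lower barrier, by 3.2 kcal/mol.

In a conductor-like polarizable continuum model of acetonitrile the barrier is 7.0 kcal/mol for the trifluoromethyl member and 10.4 kcal/mol for the chloro member, a gap of 3.4 kcal/mol with the trifluoromethyl member as the lower.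

The trifluoromethyl member's barrier moves by +2.2 kcal/mol from the gas phase to the conductor-like model of acetonitrile, the chloro member's by +2.4 kcal/mol; the gap, the chloro member's barrier less the trifluoromethyl member's, goes from +3.2 kcal/mol to +3.4 kcal/mol: a move of 0.2 kcal/mol.

Across 781 counted pairs of 884 reactions in this class, the sizes of the moves have these medians: 1.6 kcal/mol for a barrier, 0.3 kcal/mol for a gap; for eight of ten gaps the move is 0.7 kcal/mol or less; the order that is called in the gas phase, in 445 pairs, stands in the conductor-like model of acetonitrile in 388, is turned round in 1 and is too close to call in 56; this pair is among those counted.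

Should a further pair of this class come up, the gap in the conductor-like model of acetonitrile is estimated as the gap in the gas phase, plus or minus 0.7 kcal/mol in eight cases of ten; a single barrier is another matter: its median move, 1.6 kcal/mol, is at least twice the gap's, 0.3 kcal/mol; these numbers are on the change of medium alone, not on how true the continuum model is.

This pair's gap moves by 0.2 kcal/mol, within the allowance of 0.7 kcal/mol; the order of the two holds, with the trifluoromethyl member the lower in the gas phase as in the conductor-like model of acetonitrile.

How often such an estimate holds was counted on some computed cases of the class; for further cases it may hold less often.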